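For the step `CC1(C)CC(=O)[N-:1][N+:5]1=[CH2:9].C/[CH:7]=[N:2]/C>>CC1(C)CC(=O)[N:1]2[N:5]1[CH2:9][N:2](C)[C@@H:7]2C`, how high is the barrier at each level of theory applied to one set of optimised structures, and what is the reaction energy at each level?

The bonds to be made are C9-N2 and N1-C7, and the drawing shows no bond breaking outright. C9-N5 drops to a single bond, and N2-C7 drops to a single bond. The step drawn here, read from left to right, is a 1,3-dipolar cycloaddition of an azomethine imine to an imine.

In `[CH2:9]=[N+:5]1[N-:1]C(=O)CC1(C)C` the five-membered ring carries a negative formal charge on N1 and a positive one on N5, and C9 is a methylene end double-bonded to N5. In `C/[CH:7]=[N:2]/C` C7 and N2 are doubly bonded, and each bears a methyl group. In `C[C@H:7]1[N:2](C)[CH2:9][N:5]2[N:1]1C(=O)CC2(C)C` the formal charges are gone, and N1, N5, C9, N2 and C7 make up a new five-membered ring, fused to the old one at N1 and N5.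

The saddle point, endo in shape, and the minima on both sides were optimised at B3LYP-D3(BJ)/def2-SVP. Every other level is a single point on those structures. What barrier does the geometry's own level give? What does each single point give, and how far does it shift that barrier?

Unless the sentence names something else, read every energy as electronic energy at B3LYP-D3(BJ)/def2-SVP in the gas phase and every barrier as measured from the separated molecules. For the geometry's own level, the calculation puts the saddle point at an 11.2 kcal/mol barrier at B3LYP-D3(BJ)/def2-SVP in the gas phase, in electronic energy, above the separated molecules. The product lies at a -31.4 kcal/mol reaction energy at B3LYP-D3(BJ)/def2-SVP in the gas phase, in electronic energy, between the separate, relaxed molecules of the two sides.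

Two single points keep the functional of the geometry's level and change only the basis set. The first of them returns an 11.7 kcal/mol barrier at B3LYP-D3(BJ)/6-31G(d)//B3LYP-D3(BJ)/def2-SVP in the gas phase, in electronic energy, above the separated molecules. It comes with a -28.8 kcal/mol reaction energy at B3LYP-D3(BJ)/6-31G(d)//B3LYP-D3(BJ)/def2-SVP in the gas phase, in electronic energy, between the separate, relaxed molecules of the two sides. As for the shift, in electronic energy in the gas phase, the change from B3LYP-D3(BJ)/def2-SVP to B3LYP-D3(BJ)/6-31G(d)//B3LYP-D3(BJ)/def2-SVP moves the barrier, counted from the separated molecules, by 0.5 kcal/mol: the two values count as about the same.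

The second of them returns a 16.6 kcal/mol barrier at B3LYP-D3(BJ)/def2-TZVP//B3LYP-D3(BJ)/def2-SVP in the gas phase, in electronic energy, above the separated molecules. Beside it stands a -21.4 kcal/mol reaction energy at B3LYP-D3(BJ)/def2-TZVP//B3LYP-D3(BJ)/def2-SVP in the gas phase, in electronic energy, between the separate, relaxed molecules of the two sides. For this basis set, in electronic energy in the gas phase, the change from B3LYP-D3(BJ)/def2-SVP to B3LYP-D3(BJ)/def2-TZVP//B3LYP-D3(BJ)/def2-SVP raises the barrier, counted from the separated molecules, by 5.4 kcal/mol.

The remaining two single points belong to a second functional, each with its own basis set. One of them yields a 14.4 kcal/mol barrier at ωB97X-D/6-311+G(d,p)//B3LYP-D3(BJ)/def2-SVP in the gas phase, in electronic energy, above the separated molecules. The product then stands at a -32.8 kcal/mol reaction energy at ωB97X-D/6-311+G(d,p)//B3LYP-D3(BJ)/def2-SVP in the gas phase, in electronic energy, between the separate, relaxed molecules of the two sides. Here, in electronic energy in the gas phase, the change from B3LYP-D3(BJ)/def2-SVP to ωB97X-D/6-311+G(d,p)//B3LYP-D3(BJ)/def2-SVP raises the barrier, counted from the separated molecules, by 3.2 kcal/mol.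

The other yields a 16.6 kcal/mol barrier at ωB97X-D/def2-TZVP//B3LYP-D3(BJ)/def2-SVP in the gas phase, in electronic energy, above the separated molecules. Its companion is a -31.0 kcal/mol reaction energy at ωB97X-D/def2-TZVP//B3LYP-D3(BJ)/def2-SVP in the gas phase, in electronic energy, between the separate, relaxed molecules of the two sides. For this final single point, in electronic energy in the gas phase, the change from B3LYP-D3(BJ)/def2-SVP to ωB97X-D/def2-TZVP//B3LYP-D3(BJ)/def2-SVP raises the barrier, counted from the separated molecules, by 5.4 kcal/mol.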